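The bonds to be made and broken stand in the drawn reaction: `C=[CH:8]C.C[C:9](=O)[NH2:3]>>C=[C:8](C)[C:9](C)=O.[NH3:3]`. In this step, as in every member of its class, a carbon-carbon bond forms, a hydrogen-nitrogen bond forms, a carbon-hydrogen bond breaks and a carbon-nitrogen bond breaks; the members are steps that start from two molecules, all from a public data set and recomputed here. In the steps of one class the same bonds change and the same ones share an atom; the members have at most 10 non-hydrogen atoms. C9-C8 and N3-H8 are the two bonds to make, C8-H8 and C9-N3 the two to break. One partner is propene, `C=[CH:8]C`. Its reacting carbon C8 is the alkene carbon that carries the methyl group, and it also bears H8; its double bond runs to a methylene end. The other partner is acetamide, `C[C:9]([NH2:3])=O`. Its reacting carbon C9 is the carbonyl carbon, which bears a methyl group and a double-bonded oxygen besides N3, the amide nitrogen with two hydrogens of its own. The reacting atoms C8, H8, N3 and C9 form a ring of four atoms at the saddle point. The new carbon-carbon link gives the ketone `C=[C:8](C)[C:9](C)=O`: C8 now bears the carbonyl carbon C9 where H8 stood, and C9 bears the alkene carbon C8 where N3 stood. The new bond to H8 gives ammonia, `[NH3:3]`, with N3 now bearing three hydrogens and no carbon. In this class two molecules meet at the saddle point; level, geometries and harmonic frequencies: B3LYP-D3(BJ)/def2-SVP, gas phase; both barriers count from the separated molecules. Zero-point energy is what a molecule's vibrations keep at absolute zero; a barrier takes in its change from starting point to saddle point. With zero-point energy the barrier of this step reads 67.5 kcal/mol, in electronic energy 69.4 kcal/mol: they differ by the correction, -1.9 kcal/mol. 130 steps counted for the class: a median correction of -1.6 kcal/mol, four in five between -2.6 kcal/mol and -0.4 kcal/mol; this step's correction lies inside that range. A margin of 1.2 kcal/mol around the electronic barrier less 1.6 kcal/mol took in at least four in five of these steps: keep it for a further step. For this step the median correction gives 67.8 kcal/mol, the computed barrier 67.5 kcal/mol: a gap of 0.3 kcal/mol, inside the margin.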